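The ring of atoms in which the bonds change has five members, three nitrogen atoms from one molecule and two carbon atoms from the other, in the reaction as drawn: `C/[N:9]=[N+:7](\C)[N-:2]C(=O)C(F)(F)F.C[C:4]#[C:6]CC#N>>C[N:9]1[N:7](C)[N:2](C(=O)C(F)(F)F)[C:6](CC#N)=[C:4]1C`. The step drawn here, read from left to right, is a 1,3-dipolar cycloaddition of an azimine to an alkyne. The azimine is an open chain of three nitrogen atoms, with a double bond N9-N7 and a single bond N7-N2. It carries a formal positive charge on N7 and a formal negative charge on N2. A methyl group stands on N9, a second methyl group on N7, and a trifluoroacetyl group on N2. The alkyne has its triple bond between C4 and C6, with a methyl group on C4 and a cyanomethyl group on C6. The product side is one neutral molecule, a ring in the sequence N9, N7, N2, C6, C4. Two bonds are new there: N9-C4 joins the end of the chain that bears a methyl group to the alkyne carbon that bears a methyl group, and N2-C6 joins the acylated nitrogen to the carbon that bears the cyanomethyl group. No bond between the labelled atoms is gone outright. N9-N7 drops to a single bond, and C4-C6, triple in the alkyne, is a double bond in the ring. Both formal charges are gone from the drawing, and each of the three ring nitrogen atoms has three single bonds. The trifluoroacetyl and cyanomethyl groups stand on the neighbouring ring atoms N2 and C6. In this class two molecules become one; geometries, harmonic frequencies and energies are all computed at B3LYP-D3(BJ)/def2-SVP in the gas phase; a reaction energy here is the product side's energy less the reactant side's, taken between the separate, relaxed molecules of the two sides. The electronic reaction energy of this step, -66.5 kcal/mol, becomes -62.4 kcal/mol with zero-point energy: the correction amounts to +4.1 kcal/mol. Every vibration keeps some energy even at absolute zero, its zero-point energy; two molecules end as one, so free motion has turned into further vibrations, and the product side holds more zero-point energy. For the 22,029 computed steps of whatever class in which two molecules become one, the largest with 28 non-hydrogen atoms, the corrections have their median at +4.5 kcal/mol; +3.4 kcal/mol to +5.6 kcal/mol holds four in five; for a similar step of a class not counted here: add 4.5 kcal/mol to its electronic reaction energy; margin 1.1 kcal/mol. That margin comes from the classes counted, most of them cycloadditions, and holds less often outside them. Set apart as this class, 413 counted steps show a median correction of +4.1 kcal/mol, with +3.6 kcal/mol to +4.5 kcal/mol for four in five; this step's own correction lies inside that range. The reaction energy with zero-point energy of a further step of this class is estimated by its electronic reaction energy plus 4.1 kcal/mol, the margin being 0.5 kcal/mol (how far that range reaches from its median); neither margin says how accurate a reaction energy is at this level: each measures the spread of the correction. Here the rule by the count of molecules yields -62.0 kcal/mol and the calculation -62.4 kcal/mol: a gap of 0.4 kcal/mol, inside that rule's margin of 1.1 kcal/mol. The class's rule on this step: -66.5 kcal/mol plus 4.1 kcal/mol gives -62.4 kcal/mol, which is the computed value to the tenth; the nearer estimate is the class's. With the geometries unchanged, a better level, ωB97M-V/def2-TZVP, gives this step an electronic reaction energy of -63.9 kcal/mol.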